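`C[C:7](C)=[S+:5][O-:3].C[Si](C)(C)C[C:4]#[CH:2]`

In the drawn structures, C7 carries two methyl groups and is double-bonded to S5, and S5 bears O3. S5 has a formal positive charge and O3 a formal negative one. In the second molecule, C2 is the terminal alkyne carbon and still holds its hydrogen. C4 carries a methylene group that bears a trimethylsilyl group, so the silicon stands one atom removed from C4. The step as drawn is `C[C:7](C)=[S+:5][O-:3].C[Si](C)(C)C[C:4]#[CH:2]>>C[Si](C)(C)C[C:4]1=[CH:2][C:7](C)(C)[S:5][O:3]1`. As drawn, from left to right, this step is a 1,3-dipolar cycloaddition of a sulfine (a thiocarbonyl oxide) to an alkyne. Partner A is `C[C:7](C)=[S+:5][O-:3]`, which bears O3, S5 and C7, and partner B is `[CH:2]#[C:4]C[Si](C)(C)C`, which bears C2 and C4.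

The new bonds are C7-C2 and O3-C4, and the product is a five-membered ring. C7-S5 drops to a single bond, and C2-C4 drops to a double bond.

The forecaster judged C7 to be the electrophilic end of the dipole, next to a positively polarized sulfur. It reasoned that the terminal carbon C2 would suit C7 best. The forecaster argued that silicon near C4 would support positive character building at that carbon. The forecaster concluded that C7-C2 should be shorter and further along in bond order than O3-C4. The forecaster thought an alkyne would be a less reactive partner than an alkene. It assumed that the methyl groups on C7 would add cost to C7-C2. A reasonably reactive sulfine should work the other way. The forecaster judged the barrier from these points. It guessed a length for each forming bond as well.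

What does the path look like? The path has a single stage. At the transition state the reacting atoms form a ring of five atoms. The optimised structure has lengths of 2.12 Å for C7-C2 and 2.34 Å for O3-C4 at the transition state. The forecast of 2.22 Å for C7-C2 came out 0.10 Å too long, which counts as a hit. The forecast of 2.38 Å for O3-C4 came out 0.04 Å too long, which counts as a hit. The product ring has C7-C2 at 1.51 Å at the product end of the path and O3-C4 at 1.37 Å.

How far has each bond come? By bond order is meant the Wiberg bond order in the IAO basis, by charge the IAO charge, at B3LYP-D3(BJ)/def2-SVP. The saddle point shows C7-C2 with a bond order of 0.38 at the transition state and O3-C4 with a bond order of 0.22. Around the ring it also has C7-S5 with a bond order of 1.26, C2-C4 with a bond order of 2.44 and S5-O3 with a bond order of 1.14. In terms of progress, C7-C2 has made 38% of its change in bond order, and O3-C4 has made 21% of its change in bond order. Along the path O3-C4 lags behind C7-C2. The blind forecast that C7-C2 would be further along than O3-C4 at the transition state holds: C7-C2 is further along than O3-C4 at the transition state. Averaged over the pair, the picture is this: the two forming bonds have made 30% of their change in bond order on average at the transition state, and this is an early transition state.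

Which partner gives up charge? Partner B has given up 0.07 e of charge at the transition state, and partner A has taken up 0.07 e of charge at the transition state. Among the frontier orbitals, the gap from the HOMO of partner B to the LUMO of partner A at B3LYP-D3(BJ)/def2-SVP, 5.0 eV, is smaller than the gap from the HOMO of partner A to the LUMO of partner B at B3LYP-D3(BJ)/def2-SVP, 7.4 eV.

How high is the climb? Energies are given in electronic energy at ωB97M-V/def2-TZVP//B3LYP-D3(BJ)/def2-SVP in the gas phase, unless something else is named, and a barrier is counted from the separated molecules. The calculation gives a barrier in electronic energy above the separated molecules at ωB97M-V/def2-TZVP//B3LYP-D3(BJ)/def2-SVP in the gas phase that comes to 22.3 kcal/mol. The blind forecast of 23.0 kcal/mol for the barrier in electronic energy above the separated molecules at ωB97M-V/def2-TZVP//B3LYP-D3(BJ)/def2-SVP in the gas phase came out 0.7 kcal/mol too high, which counts as a hit. The step ends at a reaction energy of -49.2 kcal/mol in electronic energy between the separate, relaxed molecules of the two sides at ωB97M-V/def2-TZVP//B3LYP-D3(BJ)/def2-SVP in the gas phase.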